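Which atoms can join when `[O-][N+]#CCl` meets `C=C(C)CC`, and how high is the barrier for each way of joining them?

Good question, and we can start with nothing but the drawings. In `Cl[C:2]#[N+:3][O-:6]` the chlorine sits on C2, C2 is triple-bonded to N3, and N3 carries O6, the atom with the formal negative charge. The molecule therefore has two ends that can take up a new bond, C2 and O6, with N3 between them. Now the partner. In `CC[C:9](C)=[CH2:4]` the double bond joins C4 and C9. C4 is a bare methylene end with nothing on it but its two hydrogens. C9 carries a methyl group and an ethyl group, and it has no hydrogen at all.

Each end of one molecule can meet either end of the other, and that gives a fork with two branches. On the substituted carbon at carbon path, C2-C9 forms and O6-C4 forms, and the whole reaction is written `Cl[C:2]#[N+:3][O-:6].CC[C:9](C)=[CH2:4]>>CC[C@:9]1(C)[C:2](Cl)=[N:3][O:6][CH2:4]1`. On the substituted carbon at oxygen path, C2-C4 forms and O6-C9 forms, and the whole reaction is written `Cl[C:2]#[N+:3][O-:6].CC[C:9](C)=[CH2:4]>>CC[C@:9]1(C)[O:6][N:3]=[C:2](Cl)[CH2:4]1`. The old double bond between C4 and C9 drops to a single bond on either branch, and the triple bond between C2 and N3 drops to a double bond. Each branch closes a five-membered ring, and the chlorine stays on C2. The products differ in where C9 ends up. In `CC[C@@:9]1(C)[CH2:4][O:6][N:3]=[C:2]1Cl` C9 is bonded to C2 and C4 to O6. In `CC[C@@:9]1(C)[CH2:4][C:2](Cl)=[N:3][O:6]1` C9 is bonded to O6 and C4 to C2.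

What might one say before any calculation? The forecaster reasoned that O6 would be the smaller and more flexible end and would prefer C9. The forecaster reasoned that C2 would prefer the bare C4. The forecaster argued that a bond from C2 to C9 would bring the methyl and ethyl groups into direct contact with the chlorine-bearing carbon. The forecaster expected that the substituted carbon at oxygen path would have the lower barrier, and it guessed a definite size for the gap between the two barriers.

What follows is electronic energy at ωB97M-V/def2-TZVP on geometries from B3LYP-D3(BJ)/def2-SVP in the gas phase wherever nothing else is named, with each barrier counted from the separated molecules. The blind forecast that the substituted carbon at oxygen path would have the lower barrier holds: the barrier in electronic energy above the separated molecules at ωB97M-V/def2-TZVP//B3LYP-D3(BJ)/def2-SVP in the gas phase on the substituted carbon at carbon path, 11.8 kcal/mol, is higher than that on the substituted carbon at oxygen path, 8.6 kcal/mol. As for the size of the gap, the blind forecast of 4.0 kcal/mol for the gap by which the substituted carbon at oxygen path would lie below the other, both barriers taken in electronic energy above the separated molecules at ωB97M-V/def2-TZVP//B3LYP-D3(BJ)/def2-SVP in the gas phase, came out 0.8 kcal/mol too large, which counts as a hit. The substituted carbon at oxygen path is favoured over the substituted carbon at carbon path, of the paths computed: the barrier in electronic energy above the separated molecules at ωB97M-V/def2-TZVP//B3LYP-D3(BJ)/def2-SVP in the gas phase of the substituted carbon at oxygen path lies 3.2 kcal/mol below that of the substituted carbon at carbon path.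

Now go back to the structures at the tops of the two barriers. At each transition state the reacting atoms form a ring of five atoms. Two questions help here: how long are the forming bonds, and how far has each one come? Bond orders are Wiberg bond orders in the IAO basis, at B3LYP-D3(BJ)/def2-SVP. One saddle point has lengths of 2.31 Å for C2-C9 and 2.39 Å for O6-C4 at the transition state of the substituted carbon at carbon path. There, C2-C9 has made 25% of its change in bond order, and O6-C4 has made 21% of its change in bond order. The other saddle point has lengths of 2.30 Å for C2-C4 and 2.55 Å for O6-C9 at the transition state of the substituted carbon at oxygen path. There, C2-C4 has made 23% of its change in bond order, and O6-C9 has made 16% of its change in bond order. The transition state is early in both paths.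

Beyond the saddle points lie the closed rings, and the comparison now concerns the products. The reaction energy in electronic energy between the separate, relaxed molecules of the two sides at ωB97M-V/def2-TZVP//B3LYP-D3(BJ)/def2-SVP in the gas phase on the substituted carbon at oxygen path, -64.4 kcal/mol, is lower than that on the substituted carbon at carbon path, -60.2 kcal/mol. For the last comparison, return to the barriers themselves: the barrier in electronic energy above the separated molecules at B3LYP-D3(BJ)/def2-SVP in the gas phase on the substituted carbon at oxygen path, 3.5 kcal/mol, is lower than that on the substituted carbon at carbon path, 6.2 kcal/mol.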